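Let us start with what stands on the board. The dipole is `FC(F)(F)[C:4]#[N+:9][O-:5]`: C4 bears the trifluoromethyl group, N9 sits in the middle with a formal positive charge, and O5 is the terminal atom with a formal negative charge. The alkene is `C[C:7](C)=[CH:2]Cl`: C7 bears two methyl groups, and C2 bears a hydrogen and the chlorine.

Now the fork. The dipole has two ends, C4 and O5, and the alkene has two ends, C7 and C2. On the chloro-bearing carbon at oxygen path, C4-C7 forms and O5-C2 forms, and we arrive at `C[C:7]1(C)[C:4](C(F)(F)F)=[N:9][O:5][C@@H:2]1Cl`. On the chloro-bearing carbon at carbon path, C4-C2 forms and O5-C7 forms, and we arrive at `C[C:7]1(C)[O:5][N:9]=[C:4](C(F)(F)F)[C@H:2]1Cl`. In both products we have a five-membered ring, the bond between C2 and C7 is drawn single, and the bond between C4 and N9 has dropped from triple to double. The two products differ in which alkene carbon is attached to the ring oxygen.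

What would one say from the drawings alone? The forecaster reasoned that the new carbon-carbon bond should be the tighter of the two forming bonds. It reasoned that bringing C4 with its trifluoromethyl group onto the dimethyl carbon would be costly, while the small oxygen end would be accommodated there with less trouble. The forecaster argued that the trifluoromethyl group should leave the dipole short of electrons, so that its empty orbital on C4 would pair with the filled orbital of the alkene. It thought that this filled orbital would weigh on C2, and that the chlorine lone pairs would leave this unchanged. The forecaster expected that the path joining C4 to C2 would have the lower barrier, by a clear gap.

Before any energy goes on the board, the convention: energies are given in electronic energy at ωB97M-V/def2-TZVP//B3LYP-D3(BJ)/def2-SVP in the gas phase, unless something else is named, and a barrier is counted from the separated molecules. On the question of which way round, the blind forecast that the chloro-bearing carbon at carbon path would have the lower barrier holds: the barrier in electronic energy above the separated molecules at ωB97M-V/def2-TZVP//B3LYP-D3(BJ)/def2-SVP in the gas phase on the chloro-bearing carbon at carbon path, 13.2 kcal/mol, is lower than that on the chloro-bearing carbon at oxygen path, 15.6 kcal/mol. As for the size of the difference, the blind forecast of 4.0 kcal/mol for the gap by which the chloro-bearing carbon at carbon path would lie below the other, both barriers taken in electronic energy above the separated molecules at ωB97M-V/def2-TZVP//B3LYP-D3(BJ)/def2-SVP in the gas phase, came out 1.6 kcal/mol too large, which counts as a hit.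

Now we walk each path to its saddle point, where the reacting atoms form a ring of five atoms. Joining C4 to the dimethyl carbon, the optimised structure has lengths of 2.19 Å for C4-C7 and 2.43 Å for O5-C2 at the transition state of the chloro-bearing carbon at oxygen path. With the dipole turned the other way, we find lengths of 2.19 Å for C4-C2 and 2.48 Å for O5-C7 at the transition state of the chloro-bearing carbon at carbon path. One definition is due here: by bond order is meant the Wiberg bond order in the IAO basis, at B3LYP-D3(BJ)/def2-SVP. With that in hand, the transition state is early in both paths, and the two paths are about the same in the mean share of their change in bond order that the two forming bonds have made and the synchronicity, all at the transition state.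

What about the far side of the hill? In the calculation, the reaction energy in electronic energy between the separate, relaxed molecules of the two sides at ωB97M-V/def2-TZVP//B3LYP-D3(BJ)/def2-SVP in the gas phase on the chloro-bearing carbon at oxygen path, -55.5 kcal/mol, and that on the chloro-bearing carbon at carbon path, -55.8 kcal/mol, are about the same.

We can also ask how the barriers look at the level of the geometries themselves, where the barrier in electronic energy above the separated molecules at B3LYP-D3(BJ)/def2-SVP in the gas phase on the chloro-bearing carbon at oxygen path, 9.8 kcal/mol, is higher than that on the chloro-bearing carbon at carbon path, 8.0 kcal/mol.

That brings us back to the fork and its gap: the barrier in electronic energy above the separated molecules at ωB97M-V/def2-TZVP//B3LYP-D3(BJ)/def2-SVP in the gas phase of the chloro-bearing carbon at carbon path lies 2.4 kcal/mol below that of the chloro-bearing carbon at oxygen path. We close the board with the computed outcome: the chloro-bearing carbon at carbon path is favoured over the chloro-bearing carbon at oxygen path, of the paths computed.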